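`CC[N+:9](=[CH2:8])[C-:1](C#N)[C:2](COC(C)=O)=[O:3]`

The bonds to be made or changed are C8-O3, N9-C8, C2-O3 and C1-C2 in `CC[N+:9](=[CH2:8])[C-:1](C#N)[C:2](COC(C)=O)=[O:3]>>CC[N:9]1[CH2:8][O:3][C:2](COC(C)=O)=[C:1]1C#N`. As drawn, from left to right, this step is a ring closure of an acyl azomethine ylide to a 4-oxazoline. The reactant is drawn with two formal charges: N9 carries the positive one and C1 the negative one. N9 is joined by a double bond to the methylene carbon C8, bears an ethyl group and is singly bonded to C1. C1 bears a cyano group and is singly bonded to C2, the carbon of a ketone. C2 is doubly bonded to O3 and carries a methylene group whose oxygen bears an acetyl group. C8 and O3 stand at the two ends of the chain C8, N9, C1, C2, O3, so a bond between them closes a ring. C8-O3 forms; N9-C8 and C2-O3 each drop to a single bond, and C1-C2 rises to a double bond. The product has a five-membered ring and no formal charges: C8 is now a methylene group between N9 and O3, and the ring alkene joins C1, with its cyano group, to C2, with its ester side chain. Both barriers are electronic energies in the gas phase, counted from the reactant at its lowest located minimum, on geometries from B3LYP-D3(BJ)/def2-SVP. Between B3LYP-D3(BJ)/def2-SVP and B3LYP-D3(BJ)/def2-TZVP this step's barrier moves by +0.6 kcal/mol: from 6.3 kcal/mol to 6.9 kcal/mol. In its class 55 steps are computed alike, median move -0.4 kcal/mol; eight of ten of those steps lie between -1.2 kcal/mol and +0.2 kcal/mol: this step lies over the upper end of that span. Little comes from the class's median move, -0.4 kcal/mol, so look to the allowance; for a next step computed alike, put the B3LYP-D3(BJ)/def2-TZVP barrier at the B3LYP-D3(BJ)/def2-SVP barrier plus the class's median, allowance 0.8 kcal/mol: the sum lay that near in eight of ten or more of the steps counted. With nothing added this step's barriers at B3LYP-D3(BJ)/def2-SVP and at B3LYP-D3(BJ)/def2-TZVP lie 0.6 kcal/mol apart; the sum with the median, 5.9 kcal/mol, is 1.0 kcal/mol off, outside the allowance; for this one step adding the median widens the miss. This step does not belong to the 55 steps counted.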